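The question is how high the barrier of the step `[CH3:1][OH:7].C[C:4](C)=[N:3]c1cccc(Cl)c1>>[CH2:1]=[O:7].C[CH:4](C)[NH:3]c1cccc(Cl)c1` stands, and what its transition state looks like. The forecaster could see the structures, the bonds that change, the level, the medium and the question; it could see no number of the calculation. As drawn, from left to right, this step is an uncatalysed transfer of two hydrogens from an alcohol to an imine. Partner A is `[CH3:1][OH:7]`, which bears C1, H7, O7 and H1, and partner B is `C[C:4](C)=[N:3]c1cccc(Cl)c1`, which bears N3 and C4. In the drawing, C1 carries O7 and H1, and O7 carries H7. In partner B, C4 bears two methyl groups and a double bond to N3, and N3 bears an aromatic ring with a chlorine in the meta position. Two bonds break, H1-C1 and O7-H7, and two form, H1-C4 and H7-N3. In the same step C1-O7 rises to a double bond, and C4-N3 drops to a single bond.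

The forecaster judged partner A a weak donor of H1. It reasoned that the two methyl groups would make C4 a reluctant acceptor. It reasoned, mistakenly, that the chlorine would make N3 a somewhat better acceptor of the proton (a meta chlorine in fact withdraws electrons and makes N3 less basic), and it reasoned that the same chlorine would make C4 more electrophilic. The forecaster reasoned that no acid, base or metal was there to polarise either partner. From these points the forecaster inferred its figure for the barrier above the complex of the two partners. For the geometry, the forecaster reasoned that the proton would run ahead of the other hydrogen. It expected H7 to stand close to N3 at the transition state, and it expected H1 to stand well apart from C4. The forecaster judged that both transfers would stand about midway, and it concluded that the transition state would be central.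

What the calculation gives comes next, starting with the climb. The level is ωB97M-V/def2-TZVP//B3LYP-D3(BJ)/def2-SVP in the gas phase and the energies are given in free energy (low modes after Grimme, 1 atm), unless something else is named; a barrier is counted from the complex of the two partners. One figure from the calculation is a barrier of 19.2 kcal/mol in electronic energy above the separated molecules at B3LYP-D3(BJ)/def2-SVP in the gas phase. The figure that the question asks for is a barrier of 37.8 kcal/mol in free energy (low modes after Grimme, 1 atm) above the complex of the two partners at ωB97M-V/def2-TZVP//B3LYP-D3(BJ)/def2-SVP in the gas phase. The blind forecast of 38.0 kcal/mol for the barrier in free energy (low modes after Grimme, 1 atm) above the complex of the two partners at ωB97M-V/def2-TZVP//B3LYP-D3(BJ)/def2-SVP in the gas phase came out 0.2 kcal/mol too high, which counts as a hit. The step as drawn comes with a reaction energy of 1.2 kcal/mol in free energy (low modes after Grimme, 1 atm) between the minima at the two ends of the path at ωB97M-V/def2-TZVP//B3LYP-D3(BJ)/def2-SVP in the gas phase. Reshaping the two partners comes at a price: the electronic distortion energy of partner A at B3LYP-D3(BJ)/def2-SVP in the gas phase, 73.8 kcal/mol, is larger than that of partner B, 11.1 kcal/mol. Against that price stands an electronic interaction energy of -65.8 kcal/mol between the two distorted partners at the transition state at B3LYP-D3(BJ)/def2-SVP in the gas phase. Of the two possible pairings of frontier orbitals, the gap from the HOMO of partner A to the LUMO of partner B at B3LYP-D3(BJ)/def2-SVP, 6.5 eV, is smaller than the gap from the HOMO of partner B to the LUMO of partner A at B3LYP-D3(BJ)/def2-SVP, 7.5 eV.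

Now the bonds themselves. The bond orders are of Wiberg's kind, in the IAO basis and the charges are IAO charges, at B3LYP-D3(BJ)/def2-SVP. For the hydrogen arriving at carbon, the product end of the path has an H1-C4 distance of 1.10 Å at the product end of the path, and the saddle point has an H1-C4 distance of 1.52 Å at the transition state. The forecast of 1.45 Å for H1-C4 came out 0.07 Å too short, which counts as a hit. The hydrogen arriving at nitrogen comes next: the product end has an H7-N3 distance of 1.02 Å at the product end of the path, and the optimised transition structure has an H7-N3 distance of 1.11 Å at the transition state. The forecast of 1.30 Å for H7-N3 came out 0.19 Å too long. The two bonds that break begin with an H1-C1 distance of 1.11 Å at the reactant end of the path and an O7-H7 distance of 0.98 Å. The transition state shows an H1-C1 distance of 1.27 Å at the transition state and an O7-H7 distance of 1.46 Å.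

Bond orders describe the same four bonds in another measure. On the forming side, the bond order of H1-C4 at the transition state, 0.32, is smaller than that of H7-N3, 0.66. On the breaking side, the bond order of O7-H7 at the transition state, 0.23, is smaller than that of H1-C1, 0.60. The two bonds between heavy atoms appear as C1-O7 with a bond order of 1.33 at the transition state and C4-N3 with a bond order of 1.33.

Charge between the partners is the next item. In the calculation, partner A has taken up 0.05 e of charge at the transition state, and partner B has given up 0.05 e of charge at the transition state. On partner A the path leads from C1 with a charge of -0.16 e at the reactant end of the path to C1 with a charge of -0.04 e at the transition state.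

What remains is the shape of the path and the look of the transition state. The path has a single stage. Along the path O7-H7 changes before H1-C1, and along the path H7-N3 changes before H1-C1. For the proton, H7-N3 stands at 73% of its change in bond order at the transition state, and O7-H7 stands at 73% of its change in bond order. For the other hydrogen, H1-C4 stands at 34% of its change in bond order, and H1-C1 stands at 37% of its change in bond order. The four forming and breaking bonds have made 54% of their change in bond order on average. The blind forecast that the transition state would be central holds: this is a central transition state.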